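Notes to self on the bonds to be made and broken here: `C[C:1](N)=[N+:4]=[CH-:2].C[CH2:7]C>>C[C:1](N)([N:4]=[CH2:2])[CH:7](C)C`. The class of this step gathers steps that start from two molecules, drawn from a public data set and recomputed alike, in each of which, as here, a carbon-carbon bond forms, a carbon-hydrogen bond forms, a carbon-hydrogen bond breaks and a carbon-nitrogen double bond becomes a single bond. In the steps of one class the same bonds change and the same ones share an atom; the members have at most 9 non-hydrogen atoms.

Bond list: C1-C7 and C2-H7 have to form, C7-H7 has to break, and C1-N4 drops to a single bond. One reactant, `[CH-:2]=[N+:4]=[C:1](C)N`, is a short chain of three heavy atoms, C1, N4 and C2, linked by two double bonds. C1 is the substituted end and bears a methyl group and an amino group. N4 sits in the middle, has a formal positive charge and carries no hydrogen. C2 is the open end, with a formal negative charge and a single hydrogen. The other reactant, `C[CH2:7]C`, is propane. C7 is its central carbon, holding two methyl groups and two hydrogens, and H7 is one of those two hydrogens. In the product, `[CH2:2]=[N:4][C:1](C)(N)[CH:7](C)C`, C2 is a methylene end on N4, with H7 as its new second hydrogen. C1 has four single bonds, to its methyl group, its amino group, N4 and C7. C7 keeps one hydrogen and its two methyl groups, which makes it an isopropyl group on C1. The product is neutral, with both formal charges gone.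

Both barriers are electronic energies in the gas phase, counted from the separated molecules, on geometries from B3LYP-D3(BJ)/def2-SVP. This step's barrier reads 29.7 kcal/mol at B3LYP-D3(BJ)/def2-SVP and 35.3 kcal/mol at ωB97M-V/def2-TZVP, a move by +5.6 kcal/mol. Of its class 54 steps are computed alike: for them that move has a median of +3.3 kcal/mol, and eight of ten lie between +0.2 kcal/mol and +5.4 kcal/mol: this step lies over the upper end of that span. Take the barrier at B3LYP-D3(BJ)/def2-SVP of a next step computed alike and add the median of its class; the barrier at ωB97M-V/def2-TZVP should lie within 3.1 kcal/mol of that: it held in eight of ten or more of these steps. With nothing added this step's barrier at B3LYP-D3(BJ)/def2-SVP lies 5.6 kcal/mol from the one at ωB97M-V/def2-TZVP; the class's median brings it to 33.0 kcal/mol, which is 2.3 kcal/mol off: within the allowance; the allowance is the longer of the span's two sides from the median, so a step beyond the end nearer the median can still lie within the allowance. The 54 steps counted include this step.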